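The forecaster's first thought began from this drawing: `CO[C:4]1=[CH:7][C@H:3]2[C:9](=O)[O:10][C@:6]1(C(F)(F)F)[CH:2]=[CH:5]2>>O=[C:9]=[O:10].CO[c:4]1[c:6](C(F)(F)F)[cH:2][cH:5][cH:3][cH:7]1`.

The step drawn here, read from left to right, is a retro-Diels-Alder loss of carbon dioxide from the bicyclic adduct of a 2-pyrone and an alkyne.

The drawing can be read without any calculation. C3 and C6 are the two bridgeheads. C3 carries the carbonyl carbon C9, C6 carries O10 and the trifluoromethyl group, and the methoxy group stands on C4. Two bonds break, C3-C9 and C6-O10, and C9 leaves with O10 as carbon dioxide. What stays behind is a ring of six carbons.

The forecaster reasoned that this ring would become a benzene ring and that the step would be strongly exothermic. So much released energy should put the transition state early on the path, with both breaking bonds stretched only moderately. The forecaster expected the carbon-oxygen bond to lengthen somewhat less than the carbon-carbon bond. The trifluoromethyl group on C6 should disfavor positive charge there, and that should keep C6-O10 from stretching as far. The forecaster reasoned that the new benzene ring and the quaternary carbon C6 should lower the barrier, while the trifluoromethyl group should raise it slightly.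

A sceptic begins by asking what kind of path this is. Is there a single saddle point between the two sides? The path runs in one stage, and the saddle point has a single imaginary frequency of 594i cm-1. Which motion does that mode carry? C3-C9 makes up 52% of the stretching of the two breaking bonds in the imaginary mode, and C6-O10 makes up 48% of the stretching of the two breaking bonds in the imaginary mode.

The next thing to know is the stretch of each breaking bond, one at a time. For the carbon-carbon bond, the optimised structures have C3-C9 measuring 1.54 Å at the reactant end of the path and C3-C9 measuring 1.74 Å at the transition state. The forecast of 2.15 Å for C3-C9 is 0.41 Å longer than the calculated value.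

Now the carbon-oxygen bond, where the optimised structures have C6-O10 measuring 1.45 Å at the reactant end of the path and C6-O10 measuring 1.93 Å at the transition state. The forecast of 2.02 Å for C6-O10 is 0.09 Å longer than the calculated value and counts as a hit. But the forecast that the carbon-oxygen bond would lengthen less than the carbon-carbon bond does not hold: C6-O10 lengthens more.

Lengths alone leave open how much of each bond has gone, and that calls for a measure of bonding. Bond orders are Wiberg bond orders in the IAO basis and charges are IAO charges, at B3LYP-D3(BJ)/def2-SVP. The bond order of C6-O10 at the transition state, 0.44, is smaller than that of C3-C9, 0.65. C3-C9 stands at 29% of its change in bond order at the transition state, while C6-O10 stands at 51% of its change in bond order. C6-O10 is further along than C3-C9 at the transition state.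

What do the atoms of the departing fragment and of the ring show at this point? The link between O10 and C9 has a bond order of 1.39 for O10-C9 at the transition state. The ring bonds drawn double in the reactant carry a bond order of 1.68 for C5-C2 and a bond order of 1.61 for C7-C4. At C3 the calculation has a bond order of 1.11 for C3-C5 and a bond order of 1.08 for C3-C7. At C6 it has a bond order of 1.18 for C2-C6 and a bond order of 1.10 for C6-C4.

Where on the path does the saddle point stand, then? The two breaking bonds have made 40% of their change in bond order on average. The blind forecast that the transition state would be early holds: this is an early transition state.

Only the energies remain to be asked for, and they need a stated convention. The level is ωB97M-V/def2-TZVP//B3LYP-D3(BJ)/def2-SVP in the gas phase and the energies are given in electronic energy with zero-point energy, unless something else is named; a barrier is counted from the reactant at its lowest located minimum. What does the whole step yield? The two sides differ by a reaction energy in electronic energy with zero-point energy between the separate, relaxed molecules of the two sides at ωB97M-V/def2-TZVP//B3LYP-D3(BJ)/def2-SVP in the gas phase that comes to -46.8 kcal/mol.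

How high is the saddle point, and how much does the answer depend on the method? On the geometries optimised at B3LYP-D3(BJ)/def2-SVP, the saddle point's and those of the minima on both sides, the barrier in electronic energy with zero-point energy above the reactant at its lowest located minimum in the gas phase comes to 15.6 kcal/mol at B3LYP-D3(BJ)/def2-SVP, 14.9 kcal/mol at B3LYP/6-31G(d), 18.2 kcal/mol at PBE0-D3(BJ)/def2-TZVP, 19.8 kcal/mol at ωB97X-D/def2-TZVP and 21.4 kcal/mol at ωB97M-V/def2-TZVP. The blind forecast of 25.0 kcal/mol for the barrier in electronic energy with zero-point energy above the reactant at its lowest located minimum at ωB97M-V/def2-TZVP//B3LYP-D3(BJ)/def2-SVP in the gas phase lies 3.6 kcal/mol over the calculated value.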